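`C[N+:8](=[CH2:4])[N-:6]C(=O)C(F)(F)F.CS(=O)(=O)[C:7](C)=[CH2:5]`

Two bonds have to be made in this step, C4-C5 and N6-C7, and the drawing marks none as broken outright: `C[N+:8](=[CH2:4])[N-:6]C(=O)C(F)(F)F.CS(=O)(=O)[C:7](C)=[CH2:5]>>CS(=O)(=O)[C@@:7]1(C)[N:6](C(=O)C(F)(F)F)[N:8](C)[CH2:4][CH2:5]1`. The step drawn here, read from left to right, is a 1,3-dipolar cycloaddition of an azomethine imine to an alkene.

The azomethine imine `[CH2:4]=[N+:8](C)[N-:6]C(=O)C(F)(F)F` is neutral overall, with a positive formal charge on N8 and a negative formal charge on N6. N8 also bears a methyl group and is doubly bonded to the methylene carbon C4, while N6 bears the trifluoroacetyl group. The alkene `[CH2:5]=[C:7](C)S(C)(=O)=O` has two different ends: C5 is a methylene end, and C7 carries a methyl group and the methylsulfonyl group. The new bond C4-C5 joins the two methylene carbons, and the new bond N6-C7 joins nitrogen to the carbon that bears the sulfonyl group. In the same step, C4-N8 drops to a single bond and C5-C7 drops to a single bond.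

The product `C[N:8]1[CH2:4][CH2:5][C@@:7](C)(S(C)(=O)=O)[N:6]1C(=O)C(F)(F)F` is a five-membered ring with two neighbouring nitrogen atoms in it. Read around the ring, the atoms run N6, N8, C4, C5, C7 and back to N6. Neither N6 nor N8 carries a formal charge there. C7 keeps its methyl and methylsulfonyl groups, N6 its trifluoroacetyl group and N8 its methyl group.

The drawing leaves three matters open: where the transition state lies on the path, how high the barrier stands, and how far the bond changes have come at that point. The transition state of this step is endo. Two conventions apply to everything below. Unless something else is named, an energy here is an electronic energy at B3LYP-D3(BJ)/def2-SVP in the gas phase, and a barrier is counted from the complex of the two partners. Likewise, charges are IAO charges and bond orders are Wiberg bond orders in the IAO basis. The path has a single stage.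

Where does the transition state lie? The transition state comes at 36% of the stretch of the path in which the bonds change. The atoms to look at there are C4 and C5 on one side, N6 and C7 on the other: 36% into the stretch of the path in which the bonds change, the electronic energy at B3LYP-D3(BJ)/def2-SVP in the gas phase stands at 5.5 kcal/mol above the complex of the two partners; C4-C5 is 2.23 Å long (bond order 0.32), N6-C7 is 2.41 Å long (0.20).

How high is the barrier? The climb comes out as a barrier of 5.5 kcal/mol in electronic energy above the complex of the two partners at B3LYP-D3(BJ)/def2-SVP in the gas phase. Beside it stands a barrier of 8.7 kcal/mol in electronic energy above the complex of the two partners at ωB97M-V/def2-TZVP//B3LYP-D3(BJ)/def2-SVP in the gas phase.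

How far have the bond changes come at the transition state? Judged by how far the bond changes have come at the transition state, 25% on average (under 40% early, over 60% late), the transition state is early; the per cent of the stretch says where it lies on the way, which is another measure.

Beyond the transition state, the bonds to look at are again C4-C5 and N6-C7: 75% into the stretch of the path in which the bonds change, the electronic energy at B3LYP-D3(BJ)/def2-SVP in the gas phase stands at 14.8 kcal/mol below the complex of the two partners; C4-C5 is 1.61 Å long (bond order 0.91), N6-C7 is 2.01 Å long (0.61). The point at 75% of that stretch is not the path's end: its energy stands 30.2 kcal/mol above the minimum at the product end of the path. The calculation gives a -45.0 kcal/mol reaction energy in electronic energy between the minima at the two ends of the path at B3LYP-D3(BJ)/def2-SVP in the gas phase.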